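Same atoms and same bonds on both sides of this step: the pyrazole with its methyl and trifluoromethyl groups, the amide link, the para-substituted benzene ring and the sulfonate ester all carry through in `Cn1nc(C(F)(F)F)cc1C(=O)Nc1ccc(S(=O)(=O)[O:4][CH:5]2[CH2:6][CH2:3][CH2:1][CH2:2][CH2:7]2)cc1`, and the action sits in the saturated ring at the far end.

The step is a cyclohexane ring leaving its chair.

That ring runs C5-C7-C2-C1-C3-C6, with a bond from C6 back to C5. Every ring carbon apart from C5 is a methylene. C6 and C7 flank C5, and C1 sits across the ring from it. C5 carries O4, and beyond O4 come the sulfonyl group, the benzene ring, the amide and the pyrazole, a whole arm hanging off that ring carbon.

The origin of the structures and energies is a neural network potential named OrbMol v2.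

The drawing leaves the shape open, which gives me a few things to ask before reading on. Where does O4 point in the chair? Does the path begin from the better chair? Where does the step land? How deep does the ring pucker along the way? What does the climb cost?

In the chair, O4 on C5 is axial. The path starts from this chair, which need not be the lower one. The ring sets out as a chair and ends as a twist-boat. The ring's puckering amplitude reads 0.58 Å at the transition state, against 0.56 Å in the chair and 0.78 Å in the twist-boat.

The potential imitates ωB97M-V in def2-TZVPD.

Now for the energy profile along this same path.

Values are gas-phase electronic energy, counted from the starting minimum.

The path crosses a saddle point 11.3 kcal/mol above the start.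

The path started from one initial conformer.

The end lies 5.8 kcal/mol above the start. From there the ring faces 5.5 kcal/mol for the reverse step.

Other ways out of this chair, and the other chair, were not computed.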